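Start with what is on the bench as drawn. One partner is `[H]/[N:4]=[CH:8]/C(=O)O`, an imine: C8 carries a carboxylic acid group and one hydrogen and is double-bonded to N4, and N4 carries a single hydrogen of its own. The other partner is `C[CH2:5][CH2:1][OH:2]`, a plain primary alcohol. O2 holds H2 and sits on C1, a methylene group. C1 is joined to C5, a second methylene group, and C5 carries a methyl group.

The whole change, with the atoms labelled, is `[H]/[N:4]=[CH:8]/C(=O)O.C[CH2:5][CH2:1][OH:2]>>[O:2]=[CH2:1].C[CH2:5][CH:8](C(=O)O)[NH2:4]`.

Lay the two sides next to each other and do the bookkeeping. C5-C8 forms and H2-N4 forms. C1-C5 breaks and O2-H2 breaks. C1-O2 rises to a double bond and C8-N4 drops to a single bond. The alcohol's carbon chain is cut in this step: C1 leaves with O2 as `[CH2:1]=[O:2]`. C5 and its methyl group end up on C8, and H2 ends up on N4, which gives the amino acid `C[CH2:5][CH:8]([NH2:4])C(=O)O`. Going round the reacting atoms at the transition state, O2, H2, N4, C8, C5 and C1 make a ring of six atoms.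

That is a lot of bond work for a single step, and it leaves three things open. How high is the pass? Where on the way does the transition state lie? And do the bonds change together, or one after the other?

Two notes on the numbers are needed here. For everything that comes, barriers are counted from the complex of the two partners; unless something else is named they are given in electronic energy, in the gas phase, at B3LYP-D3(BJ)/def2-SVP. The charges are IAO charges and the bond orders are of Wiberg's kind, in the IAO basis.

Now walk the path. Two atoms are the ones to watch: H2, travelling between O2 and N4, and C5, travelling between C1 and C8. In the calculation, at 40% of the stretch of the path in which the bonds change the electronic energy at B3LYP-D3(BJ)/def2-SVP in the gas phase is 60.3 kcal/mol above the complex of the two partners, with C5-C8 at 2.50 Å (bond order 0.26), H2-N4 at 1.11 Å (0.63), C1-C5 at 2.17 Å (0.45), O2-H2 at 1.41 Å (0.25). This is the top of the pass, and its place is easy to state: the transition state comes at 40% of the stretch of the path in which the bonds change. Judged by how far the bond changes have come, the transition state is central.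

The height of the pass comes out as a barrier in electronic energy above the complex of the two partners at B3LYP-D3(BJ)/def2-SVP in the gas phase that comes to 60.3 kcal/mol. Beside it stands a barrier in electronic energy above the complex of the two partners at ωB97M-V/def2-TZVP//B3LYP-D3(BJ)/def2-SVP in the gas phase that comes to 70.8 kcal/mol.

How do the two carbon bonds stand to each other at that top? C1-C5 is further along than C5-C8 at the transition state.

Then the question of sequence, taken over the whole walk. Do the bonds move as a group? Along the path the bonds change in one stage. Within that, the new carbon-carbon bond is the one to follow: along the path C5-C8 lags behind C1-C5. The hydrogen's two bonds come next in the comparison: along the path C5-C8 lags behind O2-H2, and along the path H2-N4 changes before C5-C8.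

Past the top, the things to look at are the same four bonds: C5-C8 and H2-N4 on their way in, C1-C5 and O2-H2 on their way out. The calculation then has that at 74% of the stretch of the path in which the bonds change the electronic energy at B3LYP-D3(BJ)/def2-SVP in the gas phase is 42.2 kcal/mol above the complex of the two partners, with C5-C8 at 2.17 Å (bond order 0.63), H2-N4 at 1.02 Å (0.83), C1-C5 at 2.51 Å (0.08), O2-H2 at 1.78 Å (0.07).

At 74% of that stretch the path is not yet at its end: the energy there lies 46.7 kcal/mol above the minimum at the product end of the path. The whole step carries a -4.5 kcal/mol reaction energy in electronic energy between the minima at the two ends of the path at B3LYP-D3(BJ)/def2-SVP in the gas phase.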